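`[CH3:1][C@@H:4]1[C:8](=[O:5])[NH:3][CH2:9]1`

Bonds made and broken in this step: C1-H1 breaks, O5-H1 forms, C4-C9 breaks. That is the whole list of bonds made and lost as drawn.

The starting material is `C[C@H]1CNC1=O`, with labels `[CH3:1][C@@H:4]1[C:8](=[O:5])[NH:3][CH2:9]1`. It is a four-membered ring built from C4, C8, N3 and C9. C8 carries the carbonyl oxygen O5, and C4 carries the methyl group C1, which holds H1. The product is `[OH:5][C:8]([NH:3][CH2-:9])=[CH:4][CH2+:1]`, an open chain. The former H1 now sits on O5. C8 is drawn with a double bond to C4 and a single bond to O5. C9 is drawn as a methylene end with a formal negative charge, still attached to N3, and C1 is drawn as a methylene end with a formal positive charge. Losing C4-C9 opens the four-membered ring, so the hydrogen shift and the ring opening belong to the same step. At the saddle point the reacting atoms form a ring of seven atoms.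

Note to self on how the energies were obtained: the saddle point and the minima on both sides were optimised at B3LYP-D3(BJ)/def2-SVP, and every other level is a single point on those geometries.

Questions for this page. How high is the barrier? How much does it move when the level changes? What does the reaction energy do across the same levels?

Convention before any energy: what follows is electronic energy at B3LYP-D3(BJ)/def2-SVP in the gas phase wherever nothing else is named, with each barrier counted from the minimum at the reactant end of the path.

Shifts come ahead of the absolute values, going through the levels by name. To begin, set against B3LYP-D3(BJ)/def2-SVP, B3LYP/def2-SVP//B3LYP-D3(BJ)/def2-SVP moves the barrier, counted from the minimum at the reactant end of the path, by 0.0 kcal/mol, which counts as about the same, both in electronic energy in the gas phase. Next, set against B3LYP-D3(BJ)/def2-SVP, M06-2X/def2-TZVP//B3LYP-D3(BJ)/def2-SVP moves the barrier, counted from the minimum at the reactant end of the path, by 0.3 kcal/mol, which counts as about the same, both in electronic energy in the gas phase. Then, set against B3LYP-D3(BJ)/def2-SVP, ωB97M-V/def2-TZVP//B3LYP-D3(BJ)/def2-SVP raises the barrier, counted from the minimum at the reactant end of the path, by 1.5 kcal/mol, both in electronic energy in the gas phase.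

Now the barriers themselves, same sequence of levels: with the saddle point and the minima on both sides kept as optimised at B3LYP-D3(BJ)/def2-SVP, the barrier in electronic energy above the minimum at the reactant end of the path in the gas phase comes to 86.7 kcal/mol at B3LYP-D3(BJ)/def2-SVP, 86.8 kcal/mol at B3LYP/def2-SVP, 87.0 kcal/mol at M06-2X/def2-TZVP and 88.3 kcal/mol at ωB97M-V/def2-TZVP.

Reaction energies get their own paragraph. For the geometry's own level the calculation gives a 52.0 kcal/mol reaction energy in electronic energy between the minima at the two ends of the path at B3LYP-D3(BJ)/def2-SVP in the gas phase. The next level gives a 51.8 kcal/mol reaction energy in electronic energy between the minima at the two ends of the path at B3LYP/def2-SVP//B3LYP-D3(BJ)/def2-SVP in the gas phase. After that the calculation gives a 54.7 kcal/mol reaction energy in electronic energy between the minima at the two ends of the path at M06-2X/def2-TZVP//B3LYP-D3(BJ)/def2-SVP in the gas phase. The remaining level gives a 60.8 kcal/mol reaction energy in electronic energy between the minima at the two ends of the path at ωB97M-V/def2-TZVP//B3LYP-D3(BJ)/def2-SVP in the gas phase.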